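`C[C:7]1=[CH:1][CH:5]=[CH:8]C1.C[CH:4]=[O:2]>>C[C@@:7]12C[C@@H:8]([CH:5]=[CH:1]1)[O:2][C@@H:4]2C`

`Cl[C:7]1=[CH:1][CH:5]=[CH:8]C1.C[CH:4]=[O:2]>>C[C@H:4]1[C@@:7]2(Cl)C[C@H:8]([CH:5]=[CH:1]2)[O:2]1`

One class holds both reactions shown: taken from left to right as drawn, either one is a hetero-Diels-Alder reaction of a diene with a heterodienophile.

One group separates the two reactions: C7 bears a methyl group in the methyl member and a chloro group in the chloro member. On the left-hand side of each stand two molecules: a five-membered carbon ring with the double bonds C7-C1 and C5-C8, and acetaldehyde, with its double bond C4-O2. On the right-hand side stands one bicyclic molecule. Two bonds form, C7-C4 and C8-O2, and they close a six-membered ring of C7, C1, C5, C8, O2 and C4. C7-C1 drops to a single bond, C5-C8 drops to a single bond, and C4-O2 drops to a single bond, while C1-C5 rises to a double bond. The changed group stands on C7 on both sides, directly on an atom whose bonds change.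

Lower means further towards the negative; at 1.0 kcal/mol or less apart, two reaction energies are too close to call; reactants and products keep the structures optimised at B3LYP-D3(BJ)/def2-SVP, at whichever level their energy is computed; a reaction energy is, for both members, the difference between the separate, relaxed molecules of the two sides, left-hand side subtracted from right-hand side; the reaction energies compared are electronic ones, for the gas phase.

At B3LYP-D3(BJ)/def2-SVP the methyl member shows a reaction energy of -7.5 kcal/mol, the chloro member one of -9.2 kcal/mol; the chloro member's reaction energy is the lower of the two, by 1.7 kcal/mol.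

At B3LYP-D3(BJ)/def2-TZVP, -1.5 kcal/mol is computed as the reaction energy of the methyl member, -2.9 kcal/mol as that of the chloro member; the chloro member's reaction energy is the lower of the two, by 1.4 kcal/mol.

Subtracting the methyl member's reaction energy from the chloro member's gives the energy of a formal exchange: the chloro member's reaction forwards, the methyl member's backwards.

Between B3LYP-D3(BJ)/def2-SVP and B3LYP-D3(BJ)/def2-TZVP the shifts in reaction energy are +6.0 kcal/mol for the methyl member, +6.3 kcal/mol for the chloro member; the difference was -1.7 kcal/mol and becomes -1.4 kcal/mol: a change of 0.3 kcal/mol.

Within the class (527 counted pairs from 530 reactions), by size, reaction energies shift by 6.7 kcal/mol in the median and differences change by 0.4 kcal/mol; eight in ten differences change by no more than 1.0 kcal/mol; a lower member is named at B3LYP-D3(BJ)/def2-SVP in 381 pairs; at B3LYP-D3(BJ)/def2-TZVP that member stays lower in 360, gives way in 2, and the call is too close in 19; this pair is part of that count.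

In the case of one more pair from this class, take the difference at B3LYP-D3(BJ)/def2-TZVP to be its value at B3LYP-D3(BJ)/def2-SVP: within 1.0 kcal/mol of that value eight times out of ten; the ranking is kept in 360 of 381 ranked pairs; one reaction energy alone shifts by 6.7 kcal/mol in the median, at least double the 0.4 kcal/mol of a difference; the 1.0 kcal/mol reflects how the differences scatter, not how accurate either level is.

Held against that rule, this pair's difference changes by 0.3 kcal/mol, within the rule's 1.0 kcal/mol; the chloro member stays the lower member, at B3LYP-D3(BJ)/def2-SVP and at B3LYP-D3(BJ)/def2-TZVP.

How often such an estimate holds was counted on some computed cases of the class; for further cases it may hold less often.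

On the same geometries the more reliable ωB97M-V/def2-TZVP gives reaction energies of -10.4 kcal/mol for the methyl member and -11.7 kcal/mol for the chloro member.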